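`O=[S:9]1(=O)[CH2:5][CH:8]=[CH:3][C@@H:2]1c1cccc(F)c1>>O=[S:9]=O.Fc1cccc(/[CH:2]=[CH:3]\[CH:8]=[CH2:5])c1`

`O=[S:9]1(=O)[CH2:5][CH:8]=[CH:3][C@@H:2]1C1CCCC1>>O=[S:9]=O.C1CCC(/[CH:2]=[CH:3]\[CH:8]=[CH2:5])C1`

Each of the two reactions drawn here, read from left to right, is a cheletropic loss of sulfur dioxide from a 3-sulfolene to a diene.

One change separates the two structures: the group on C2. The 3-fluorophenyl member has a benzene ring there, with fluorine meta to the bond to C2, and the cyclopentyl member has a saturated five-membered carbon ring. The rest of the two reactants is identical. Each reactant is a cyclic sulfone, a five-membered ring of S9, C2, C3, C8 and C5 with two oxygens on S9. C3 and C8 share the ring double bond, C5 is a methylene carbon, and C2 is a stereocentre carrying one hydrogen and the varied group. Note for later: the varied group sits directly on a reacting atom. C2 is one of the two carbons bonded to S9. In both reactions two bonds break, C5-S9 and C2-S9, and both are ring bonds to sulfur. C5-C8 rises to a double bond, C3-C2 rises to a double bond, and C8-C3 drops to a single bond. The products are sulfur dioxide, made up of S9 and its two oxygens, and an open-chain diene with the atom sequence C2, C3, C8, C5. The varied group stays on C2, at one end of the diene, and C5 is the methylene at the other end.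

The kind of energy and the level stay the same throughout: electronic energy, at B3LYP-D3(BJ)/def2-SVP; no structure is optimised anew in the solvent model: the geometries are the gas-phase ones; a gap is called only where it is larger than 1.0 kcal/mol; a barrier means, for both members, the height above the reactant at its lowest located minimum.

The 3-fluorophenyl member's barrier stands at 19.2 kcal/mol and the cyclopentyl member's at 24.1 kcal/mol in the gas phase, a gap of 4.9 kcal/mol with the 3-fluorophenyl member as the lower.

The barriers in a conductor-like polarizable continuum model of toluene are 20.1 kcal/mol for the 3-fluorophenyl member and 24.5 kcal/mol for the cyclopentyl member; the 3-fluorophenyl member's is the lower by 4.4 kcal/mol.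

The change from the gas phase to the conductor-like model of toluene moves the 3-fluorophenyl member's barrier by +0.9 kcal/mol and the cyclopentyl member's by +0.4 kcal/mol; the cyclopentyl member's barrier less the 3-fluorophenyl member's makes a gap of +4.9 kcal/mol before the change and of +4.4 kcal/mol after, a move of 0.5 kcal/mol.

Taking the counted pairs of the class together, 397 pairs of 293 reactions, 0.6 kcal/mol is the median size of a barrier's move and 0.4 kcal/mol that of a gap's; eight of ten gaps move by 0.8 kcal/mol or less; of the 225 pairs whose gap is called in the gas phase, the order is kept in the conductor-like model of toluene by 197, turned round by none and too close to call for 28; this pair is among those counted.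

Turning to a further pair of the class, the gap in the gas phase carries over to the conductor-like model of toluene as it is, within 0.8 kcal/mol in eight cases of ten; a barrier by itself moves by 0.6 kcal/mol in the median, more than a gap (0.4 kcal/mol) but less than twice as far; what is counted is how the change of medium carries through a pair, not the error of the continuum model.

Here the gap moves by 0.5 kcal/mol and so lies within the 0.8 kcal/mol that eight of ten keep; the 3-fluorophenyl member has the lower barrier in the gas phase and in the conductor-like model of toluene alike: the order holds.

How often such an estimate holds was counted on some computed cases of the class; for further cases it may hold less often.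

Outside that comparison, on the same geometries, the more reliable ωB97M-V/def2-TZVP gives gas-phase barriers of 34.7 kcal/mol for the 3-fluorophenyl member and 37.3 kcal/mol for the cyclopentyl member.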